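Student: When the enediol and formamide close to an oxetane, where on the path does the transition state lie, and how high is it?

Let us begin with the drawn structures. The alkene partner is `O/[CH:6]=[CH:1]/O`: C6 and C1 share the double bond, and each of them carries a hydroxyl group. The carbonyl partner is `N[CH:4]=[O:2]`: C4 is doubly bonded to O2 and carries an amino group. The product is `N[C@@H:4]1[O:2][C@@H:1](O)[C@@H:6]1O`, a ring of four atoms as drawn, with the amino group on C4 and the hydroxyl groups still on C1 and C6. To get there, C4-C6 forms and O2-C1 forms. In the drawing, C1-C6 drops to a single bond, and C4-O2 drops to a single bond as well. At the transition state the reacting atoms form a ring of four atoms.

What would one expect from these structures alone? A forecaster reasoned that an even closure of such a ring from two closed-shell double bonds should be unfavourable. It reasoned that the hydroxyl groups should make the alkene carbons nucleophilic, and that C4 should be the electrophilic site. The forecaster expected C6 to attack C4, with O2 closing onto C1 only afterwards. The path would then run in two stages through a single transition state. The forecaster thought the climb should be costly, since the amino group would blunt the carbonyl carbon and no solvent would steady the separating charge. It pictured the transition state as central, with one new bond expected to be made and the other expected to be still long.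

Now we walk the path itself. Two conventions come beforehand. For the energies, barriers are counted from the complex of the two partners; unless something else is named they are given in electronic energy, in the gas phase, at B3LYP-D3(BJ)/def2-SVP. For the bonding, by bond order is meant the Wiberg bond order in the IAO basis, by charge the IAO charge.

Look at the two new bonds near the middle of the stretch: 51% into the stretch of the path in which the bonds change, the electronic energy at B3LYP-D3(BJ)/def2-SVP in the gas phase stands at 56.0 kcal/mol above the complex of the two partners; C4-C6 is 1.87 Å long (bond order 0.67), O2-C1 is 1.91 Å long (0.54). The next place to look is the product end, where the ring is closing: 98% into that stretch the energy stands at 20.6 kcal/mol; C4-C6 is 1.59 Å long (bond order 0.91), O2-C1 is 1.55 Å long (0.87).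

How high is the top of the path? The calculation finds a 62.3 kcal/mol barrier in electronic energy above the complex of the two partners at B3LYP-D3(BJ)/def2-SVP in the gas phase. With the second functional on the same geometry one obtains a 59.7 kcal/mol barrier in electronic energy above the complex of the two partners at ωB97M-V/def2-TZVP//B3LYP-D3(BJ)/def2-SVP in the gas phase. On the height, then: the blind forecast of 38.0 kcal/mol for the barrier in electronic energy above the complex of the two partners at B3LYP-D3(BJ)/def2-SVP in the gas phase lies 24.3 kcal/mol under the calculated value.

Where does that top lie? The transition state lies at 35% of the stretch of the path in which the bonds change. The blind forecast that the transition state would be central does not hold: judged by how far the bond changes have come, the transition state is early.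

Do the two new bonds change one after the other? For the carbon-carbon bond, C4-C6 is half changed at 37% of the stretch of the path in which the bonds change; for the carbon-oxygen bond, O2-C1 is half changed at 46% of that stretch. As for the sequence, the blind forecast that C4-C6 would change before O2-C1 along the path has the numbers leaning in its favour: they put C4-C6 ahead, though not by enough on every measure for a firm call.

That leaves the shape of the path. The forecast that the path would run in two stages does not hold: the path runs in one stage.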